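I take the structures as drawn: `[C@H]1(O)[C@H]([N:4]2CCCCC2)c2c(ccs2)OC1(C)C.[CH3:5][Cl:9]>>CC1(Oc2ccsc2[C@H]([C@@H]1O)[N+:4]1([CH3:5])CCCCC1)C.[Cl-:9]`. The drawing shows a substitution of halide by a tertiary amine. Two bonds change: N4-C5 forms and C5-Cl9 breaks. N4 is the nitrogen of the piperidine ring. C5 is the methyl carbon of the chloromethane, bonded to Cl9.

The forecaster pictured the lone pair on N4 attacking C5 from the back as chloride left. The forecaster reasoned that two neutral molecules would become an ion pair. It reasoned that nothing around that pair would ease the growing charges. The forecaster judged N4 a good donor because it carried three alkyl-type substituents. The large polarizable substrate should help further. The incoming methyl group would have to squeeze between the piperidine ring and the bicyclic unit, and that should cost some energy. The forecaster thought the neighbouring hydroxyl group could reach the chloride only weakly. Its dipole might still ease the growing charges slightly. The forecaster concluded with one figure for the barrier. It expected C5-Cl9 to be well stretched beyond its normal length. It expected N4-C5 to stay longer than a finished bond, with the squeeze keeping it slightly long.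

I commit to that picture before I look at any number. Now the calculation.

Counting starts at the separate molecules, with gas-phase electronic energy, unless said otherwise. The source of both geometries and energies is OrbMol v2 (a neural network potential).

How high is the step? The calculation finds a barrier of 27.7 kcal/mol. The blind forecast of 22.0 kcal/mol for the barrier proved 5.7 kcal/mol too low. The barrier belongs to one starting conformer.

Now the saddle point itself. Charges and Wiberg bond orders are those of GFN2-xTB. I want the line of atoms around the methyl carbon. Here I read an angle N4-C5-Cl9 of 179° at the transition state. Where does the charge go? The substrate has given up charge at the transition state, and the chloromethane has taken up charge at the transition state.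

Then the bond that breaks. The reactant has C5-Cl9 of length 1.79 Å in the path's first minimum. Against that I set C5-Cl9 measuring 2.37 Å in the transition structure. The forecast of 2.40 Å for C5-Cl9 came out 0.03 Å too long.

The two bond orders come next: a bond order of 0.47 for C5-Cl9 and a bond order of 0.44 for N4-C5.

One bond remains. The product has an N4-C5 separation of 1.50 Å at the path's product end. I close on the new bond with an N4-C5 separation of 1.93 Å in the transition state. The guess of 2.00 Å for N4-C5 was 0.07 Å too long. The potential stands in for ωB97M-V with def2-TZVPD.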